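Student: How far along its path does the saddle point of `[CH:3]#[N+:6][NH-:7].C/[CH:8]=[CH:4]\CO>>C[C@H:8]1[CH:3]=[N:6][NH:7][C@H:4]1CO` lie, and how does that compare with other steps of its kind?

Tutor: Let us start with the bonds. Two new bonds have to be made: C3-C8 forms between the carbon end of the nitrile imine and one alkene carbon, and N7-C4 forms between the nitrogen end of the nitrile imine and the other alkene carbon. The drawn multiple bonds change as well: C3-N6, drawn triple, drops to a double bond, and C8-C4, drawn double, drops to a single bond. All the atoms of both molecules end up in the one product.

As drawn, from left to right, this step is a 1,3-dipolar cycloaddition of a nitrile imine to an alkene.

Now take the two molecules in turn. The nitrile imine is a chain of three heavy atoms, C3, N6 and N7. C3 carries one hydrogen and is the carbon end of the chain. N6 stands in the middle and bears the formal positive charge. N7 bears the formal negative charge and carries one hydrogen.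

The alkene has C8 and C4 as its two double-bonded carbons, and each of them carries one hydrogen. C8 also bears a methyl group. C4 also bears a hydroxymethyl group, so the hydroxyl oxygen is two bonds away from C4. The methyl group and the hydroxymethyl group are drawn cis across the double bond.

Next, walk round the product, atom by atom: from C3 to C8, from C8 to C4, from C4 to N7, from N7 to N6, and from N6 back to C3. That walk traces a five-membered ring. The methyl group stays on C8 and the hydroxymethyl group stays on C4, and each of these two carbons is a stereocentre in the product as drawn. C3 keeps its hydrogen and is doubly bonded to N6. N7 keeps its hydrogen as well, and the formal charges on N6 and N7 are gone.

So the carbon bearing the methyl group ends up joined to the carbon end of the old chain, and the carbon bearing the hydroxymethyl group ends up joined to its nitrogen end. At the saddle point the reacting atoms C3, N6, N7, C4 and C8 form a ring of five atoms, and the two forming bonds are the ones to look at there.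

A bond's progress is the share made of its change in Wiberg bond order from end to end of the path; the energies, electronic, in the gas phase, at B3LYP-D3(BJ)/def2-SVP, count from the complex of the two partners. The barrier comes to 10.8 kcal/mol, the reaction energy to -53.5 kcal/mol. At the saddle point C3-C8 measures 2.18 Å (bond order 0.31) and N7-C4 measures 2.58 Å (bond order 0.20). On the mean the two forming bonds have come 26% of their way at the saddle point; the 273 steps of its class computed alike show a median of 23%, eight of ten between 19% and 26%: this step lies at the upper edge of that span. Up to a reaction energy of -56.0 kcal/mol, their median, these steps make up the more downhill half, with saddle points at a median of 22%; the other half at 25%: in this class the bonds have come less far at the saddle points of the more downhill steps; this step is of the less downhill half. Beside two other classes computed alike, from the most downhill on, each with its median reaction energy and the median of how far the bonds have come at its saddle points: this step's class, 273 steps: -56.0 kcal/mol, 23%; a ring closure of an alpha-diazoimine to a 1,2,3-triazole, 54 steps: -22.4 kcal/mol, 20%; a loss of carbon monoxide from a pyrrole-2,3-dione to an imidoylketene, 49 steps: +39.7 kcal/mol, 75%. At the more reliable ωB97M-V/def2-TZVP the median reaction energy for the loss of carbon monoxide from a pyrrole-2,3-dione to an imidoylketene would be about +31 kcal/mol in place of +39.7 kcal/mol.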